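Exam question: when `CCC(=O)[C:5]1=[CH:1][C@H:8](c2ccccc2)[N:4]=[N:6][CH2:2]1` and its counterpart `CCC(=O)[C:5]1=[CH:1][C@@H:8](c2ccccc2)[N:4]=[N:6][CH2:2]1`, drawn with the opposite configuration at C8, lose dinitrogen, how do the Z-alkene path and the E-alkene path compare in their transition states and barriers? These reactants are mirror images, and either enantiomer can take either path.

Two bonds have to break, C8-N4 and C2-N6, and the drawn reaction joins no atoms that were apart. With labels on the reacting atoms, the Z-alkene path is drawn as `CCC(=O)[C:5]1=[CH:1][C@H:8](c2ccccc2)[N:4]=[N:6][CH2:2]1>>CCC(=O)[C:5](/[CH:1]=[CH:8]\c1ccccc1)=[CH2:2].[N:4]#[N:6]`, and the E-alkene path as `CCC(=O)[C:5]1=[CH:1][C@@H:8](c2ccccc2)[N:4]=[N:6][CH2:2]1>>CCC(=O)[C:5](/[CH:1]=[CH:8]/c1ccccc1)=[CH2:2].[N:4]#[N:6]`.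

The starting ring has six members: four carbons and two adjacent nitrogens. The phenyl group stands on C8 and the propanoyl group on C5, C2 is a methylene group, and C1 carries one hydrogen. The ring holds a double bond between C1 and C5 and another between N4 and N6. Breaking the two bonds frees N4 and N6 as dinitrogen, and N4-N6 rises to a triple bond. The four carbons then rearrange their bonding: C1-C5 drops to a single bond, C8-C1 rises to a double bond, and C5-C2 rises to a double bond. The open chain ends in a methylene group at C2 and in the phenyl group at C8.

The bonds that change are the same on both paths. The paths differ in the geometry of the new alkene at C8-C1: one gives the Z-alkene `[CH2:2]=[C:5](/[CH:1]=[CH:8]\c1ccccc1)C(=O)CC`, the other the E-alkene `[CH2:2]=[C:5](/[CH:1]=[CH:8]/c1ccccc1)C(=O)CC`, each beside `[N:4]#[N:6]`. This leaves several questions open. How far has C8-N4 come at each transition state? How high is each barrier? Which path has the lower one, and by how much? What separates the two transition states?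

The breaking bond from C8 to N4 is the place to start, and its change is followed through the bond order. By bond order is meant the Wiberg bond order in the IAO basis, by charge the IAO charge, at B3LYP-D3(BJ)/def2-SVP. Along the first path, C8-N4 has made 47% of its change in bond order at the Z-alkene transition state. Along the second, C8-N4 has made 42% of its change in bond order at the E-alkene transition state. Where do these saddle points stand on their paths? The transition state is early in both paths.

The next question is the height of each barrier. Energies are given in electronic energy at ωB97M-V/def2-TZVP//B3LYP-D3(BJ)/def2-SVP in the gas phase, unless something else is named, and a barrier is counted from the reactant at its lowest located minimum. The Z-alkene path has an 8.0 kcal/mol barrier in electronic energy above the reactant at its lowest located minimum at B3LYP-D3(BJ)/def2-SVP in the gas phase on the Z-alkene path. The E-alkene path has a 5.2 kcal/mol barrier in electronic energy above the reactant at its lowest located minimum at B3LYP-D3(BJ)/def2-SVP in the gas phase on the E-alkene path.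

The verdict rests on the gap between the two paths. From the Z-alkene path to the E-alkene path the barrier in electronic energy above the reactant at its lowest located minimum at ωB97M-V/def2-TZVP//B3LYP-D3(BJ)/def2-SVP in the gas phase goes down by 4.0 kcal/mol, from 12.7 kcal/mol to 8.7 kcal/mol. On these barriers, the E-alkene path is favoured over the Z-alkene path, of the paths computed.

The end points of the two paths come next, each with the open-chain diene and dinitrogen on the product side. The reaction energy in electronic energy between the separate, relaxed molecules of the two sides at ωB97M-V/def2-TZVP//B3LYP-D3(BJ)/def2-SVP in the gas phase on the Z-alkene path, -36.7 kcal/mol, and that on the E-alkene path, -36.8 kcal/mol, are about the same.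

What remains is the transition states themselves: the bond from C2 to N6, and the charges on the four atoms at the two breaking bonds. The two paths are about the same in the share of its change in bond order that C2-N6 has made, the charge on C8, the charge on C2, the charge on N6 and the charge on N4, all at the transition state.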